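`CCC(=O)[C:3]1=[CH:6][CH2:8][S:1](=O)(=O)[CH2:9][CH:5]=[CH:7]1`

Trust only the drawing for now. A ketone group stands on C3, S1 carries two oxygens, and the methylene carbons C8 and C9 flank S1. C6 lies between C3 and C8, while C7 and C5 lead from C3 round to C9. The reactant is a ring of seven atoms. The step as drawn is `CCC(=O)[C:3]1=[CH:6][CH2:8][S:1](=O)(=O)[CH2:9][CH:5]=[CH:7]1>>CCC(=O)/[C:3]([CH:6]=[CH2:8])=[CH:7]/[CH:5]=[CH2:9].O=[S:1]=O`. As drawn, from left to right, this step is a cheletropic loss of sulfur dioxide from a 2,7-dihydrothiepine 1,1-dioxide to a hexa-1,3,5-triene whose middle double bond is cis along the chain. C8-S1 and C9-S1 both break. C3-C7 rises to a double bond, and C6-C3 drops to a single bond. At the ring's two former methylene ends, C8-C6 and C5-C9 each rise to a double bond, and C7-C5 drops to a single bond.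

What might one foresee from these structures alone? The forecaster expected one concerted event through a single transition state, with no intermediate, in one stage. The forecaster reasoned that the ring should lose sulfur dioxide under gentle heating, because flexibility and growing conjugation would ease the way. The forecaster argued that carbanion character building at C8 would be relayed into the ketone, and that C9 would have no such relay. It concluded that C8-S1 should break before C9-S1. The forecaster judged that the transition state should be central, with bonds partly broken and the new conjugation partly developed.

Now to the calculation. The level is B3LYP-D3(BJ)/def2-SVP in the gas phase and the energies are given in electronic energy, unless something else is named; a barrier is counted from the minimum at the reactant end of the path. The bond orders are of Wiberg's kind, in the IAO basis.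

What do C8-S1 and C9-S1 look like on the climb? 26% into the stretch of the path in which the bonds change, the electronic energy at B3LYP-D3(BJ)/def2-SVP in the gas phase stands at 17.1 kcal/mol above the minimum at the reactant end of the path; C8-S1 is 2.26 Å long (bond order 0.41), C9-S1 is 2.11 Å long (0.51).

Where, then, does the transition state lie? The transition state comes at 41% of the stretch of the path in which the bonds change. The blind forecast that the transition state would be central does not hold: judged by how far the bond changes have come at the transition state, 64% on average (under 40% early, over 60% late), the transition state is late; the per cent of the stretch says where it lies on the way, which is another measure.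

How high is that saddle point? The calculation offers a 38.0 kcal/mol barrier in electronic energy above the minimum at the reactant end of the path at ωB97M-V/def2-TZVP//B3LYP-D3(BJ)/def2-SVP in the gas phase. The path itself carries a 20.7 kcal/mol barrier in electronic energy above the minimum at the reactant end of the path at B3LYP-D3(BJ)/def2-SVP in the gas phase. The blind forecast of 28.0 kcal/mol for the barrier in electronic energy above the minimum at the reactant end of the path at B3LYP-D3(BJ)/def2-SVP in the gas phase was 7.3 kcal/mol too high.

Do the two carbon-sulfur bonds part in sequence? C8-S1 is half changed at 30% of the stretch of the path in which the bonds change, and C9-S1 is half changed at 36% of that stretch. The blind forecast that C8-S1 would change before C9-S1 along the path has the numbers leaning in its favour: they put C8-S1 ahead, though not by enough on every measure for a firm call.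

And the shape of the whole path? The forecast that the path would run in one stage holds: the path runs in one stage.

What remains of C8-S1 and C9-S1 at the close of the stretch? 99% into the stretch of the path in which the bonds change, the electronic energy at B3LYP-D3(BJ)/def2-SVP in the gas phase stands at 15.7 kcal/mol above the minimum at the reactant end of the path; C8-S1 is 3.02 Å long (bond order 0.03), C9-S1 is 2.87 Å long (0.05).

The point at 99% of that stretch is not the path's end: its energy stands 7.4 kcal/mol above the minimum at the product end of the path. The calculation returns an 8.3 kcal/mol reaction energy in electronic energy between the minima at the two ends of the path at B3LYP-D3(BJ)/def2-SVP in the gas phase. Oxidised sulfur needs a larger basis than def2-SVP. B3LYP-D3(BJ)/def2-SVP puts this step's reaction energy too low: on the same geometries ωB97M-V/def2-TZVP gives +19.9 kcal/mol.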